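What are the barrier, the lengths of the two forming bonds and the look of the transition state for the step `COC(=O)[c:4]1[n:3][n:9][cH:5][n:8][n:1]1.CS[C:11]#[CH:6]>>COC(=O)[C@:4]12[N:3]=[N:9][C@H:5]([N:8]=[N:1]1)[C:11](SC)=[CH:6]2`?

The forecaster reasoned from the structures and the bonds that change alone, and it reasoned with no number of the calculation in hand. The step drawn here, read from left to right, is a Diels-Alder reaction of an azine with an alkyne. Partner A is `COC(=O)[c:4]1[n:3][n:9][cH:5][n:8][n:1]1`, which bears N1, N3, C4, C5, N8 and N9, and partner B is `[CH:6]#[C:11]SC`, which bears C6 and C11. Partner A is a six-membered ring of four nitrogens and two carbons. C4 bears the ester group and C5 bears a hydrogen. In partner B, C6 bears a hydrogen and C11 bears the methylthio group. C4-C6 and C5-C11 are the two bonds that form, and they join the opposite carbons of the ring to the two alkyne carbons, so a bridged product results. The drawn product shows C6-C11, N1-N8 and N3-N9 as double bonds.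

The forecaster reasoned, mistakenly, that the ester group would make C4 the more electrophilic end of the ring, whereas such an acceptor makes the far carbon, C5, the more electrophilic one. It reasoned that the methylthio group would give C6 the larger share of the nucleophilic character. The forecaster concluded that the pairing of C4 with C6 should be the stronger one. It expected C4-C6 to be clearly the shorter forming bond at the transition state, and it expected C5-C11 to be stretched well beyond it. The forecaster judged that the sulfur group and the ester group should make a good electronic match, and it guessed a figure for the barrier above the complex of the two partners. The forecaster reasoned that a strongly downhill step should come with an early transition state.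

Now the calculation. The path has a single stage, and along the path C4-C6 and C5-C11 change together. The saddle point has C4-C6 at 2.16 Å at the transition state. The forecast of 2.15 Å for C4-C6 turned out 0.01 Å too short, which counts as a hit. Across the ring, the optimised structure has C5-C11 at 2.23 Å. The forecast of 2.55 Å for C5-C11 turned out 0.32 Å too long. For comparison, the computed product has C4-C6 at 1.48 Å at the product end of the path and C5-C11 at 1.50 Å.

To say how far the bonds have come, by bond order is meant the Wiberg bond order in the IAO basis, by charge the IAO charge, at B3LYP-D3(BJ)/def2-SVP. The two new bonds show a C4-C6 bond order of 0.32 at the transition state and a C5-C11 bond order of 0.29. On average the two forming bonds stand at 30% of their change in bond order, and the calculation gives a synchronicity of 0.97 at the transition state. The ring carries an N1-N8 bond order of 1.58 at the transition state and an N3-N9 bond order of 1.59. Two of its carbon-nitrogen bonds show a C4-N1 bond order of 1.24 and an N9-C5 bond order of 1.27. The alkyne bond shows a C6-C11 bond order of 2.40. The blind forecast that the transition state would be early holds: this is an early transition state.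

Then the energies: here the level is M06-2X/def2-TZVP//B3LYP-D3(BJ)/def2-SVP in the gas phase, energies are told in electronic energy and a barrier is measured from the complex of the two partners, save where something else is named. The price of reaching the saddle point is paid by both partners, and the electronic distortion energy of partner A at B3LYP-D3(BJ)/def2-SVP in the gas phase, 20.2 kcal/mol, is larger than that of partner B, 8.6 kcal/mol. Opposite this distortion stands an electronic interaction energy of -19.3 kcal/mol between the two distorted partners at the transition state at B3LYP-D3(BJ)/def2-SVP in the gas phase. The step as a whole comes with a reaction energy of -37.6 kcal/mol in electronic energy between the minima at the two ends of the path at M06-2X/def2-TZVP//B3LYP-D3(BJ)/def2-SVP in the gas phase. Counted from the separated molecules, the calculation has a barrier that comes to 9.4 kcal/mol in electronic energy above the separated molecules at B3LYP-D3(BJ)/def2-SVP in the gas phase. The answer to the question of height is a barrier that comes to 19.7 kcal/mol in electronic energy above the complex of the two partners at M06-2X/def2-TZVP//B3LYP-D3(BJ)/def2-SVP in the gas phase. The blind forecast of 16.0 kcal/mol for the barrier in electronic energy above the complex of the two partners at M06-2X/def2-TZVP//B3LYP-D3(BJ)/def2-SVP in the gas phase turned out 3.7 kcal/mol too low.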